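The ylide `CC(=O)/[CH:9]=[N+:1](\C)[CH2-:5]` has three atoms in a row that matter here: C9 carries an acetyl group and one hydrogen, N1 in the middle carries a methyl group and the formal positive charge, and C5 is a methylene end with the formal negative charge. The alkene `C[C:3](C=O)=[CH2:7]` has a methylene end at C7, while C3, the other alkene carbon, bears a methyl group and a formyl group. The acetyl and formyl groups each hold a carbon-oxygen double bond next to a reacting atom: the acetyl carbonyl carbon is bonded to C9 and the formyl carbon to C3. The reaction as drawn is `CC(=O)/[CH:9]=[N+:1](\C)[CH2-:5].C[C:3](C=O)=[CH2:7]>>CC(=O)[C@H:9]1[N:1](C)[CH2:5][C@:3](C)(C=O)[CH2:7]1`. The step drawn here, read from left to right, is a 1,3-dipolar cycloaddition of an azomethine ylide to an alkene. Two bonds form, C9-C7 and C5-C3, and C7-C3 and C9-N1 each drop to a single bond. In the product `CC(=O)[C@@H:9]1[CH2:7][C@@:3](C)(C=O)[CH2:5][N:1]1C`, C9 keeps the acetyl group, C3 keeps the methyl and formyl groups, and N1 keeps its methyl group. The ring of this molecule has five members, four carbons and one nitrogen. The new connections place C7 between C9 and C3, and C5 between N1 and C3. The path runs through a transition state of exo shape, with the formyl group as the reference group.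

Where on the path does the transition state lie? The transition state is reached at 32% of the stretch of the path in which the bonds change. Unless the sentence names something else, read every energy as electronic energy at B3LYP-D3(BJ)/def2-SVP in the gas phase and every barrier as measured from the complex of the two partners. How high is that transition state? The calculation gives a 2.8 kcal/mol barrier in electronic energy above the complex of the two partners at B3LYP-D3(BJ)/def2-SVP in the gas phase. Beside it stands a 3.8 kcal/mol barrier in electronic energy above the complex of the two partners at ωB97M-V/def2-TZVP//B3LYP-D3(BJ)/def2-SVP in the gas phase. The charges are IAO charges and the bond orders are of Wiberg's kind, in the IAO basis. How far have the two forming bonds come at the transition state? Early or late is judged here by the bond orders: on average the two forming bonds have come 26% of their way at the transition state (early under 40%, late over 60%), which makes it early; the place on the way, in per cent of the stretch, is a second measure.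

Do C9-C7 and C5-C3 change together or one after the other? Along the path C5-C3 lags behind C9-C7. C9-C7 has made half of its change by 42% of the stretch of the path in which the bonds change, and C5-C3 has made half of its change by 64% of that stretch. Along the path the bonds change in one stage.

How far apart do C9 and C7, and C5 and C3, stand beyond the transition state? At 51% of the stretch of the path in which the bonds change, the electronic energy at B3LYP-D3(BJ)/def2-SVP in the gas phase is 0.6 kcal/mol below the complex of the two partners, with C9-C7 at 1.93 Å (bond order 0.65), C5-C3 at 2.40 Å (0.35). What distances do the same atom pairs reach at the last point of the stretch? At 100% of that stretch the energy is -30.2 kcal/mol, with C9-C7 at 1.58 Å (bond order 0.94), C5-C3 at 1.70 Å (0.85). At 100% of that stretch the path is not yet at its end: the energy there lies 5.0 kcal/mol above the minimum at the product end of the path. The step has a -35.2 kcal/mol reaction energy in electronic energy between the minima at the two ends of the path at B3LYP-D3(BJ)/def2-SVP in the gas phase. For steps of this kind the more reliable ωB97M-V/def2-TZVP puts the reaction energy about 9 kcal/mol lower than B3LYP-D3(BJ)/def2-SVP does, which would make it about -44 kcal/mol for this step.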